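Which number is the barrier of the step below, given that one saddle point can be quoted from different starting points and at different levels of theory?

The reaction as drawn is `Fc1c(F)c(F)c([C:9]#[N+:3][N-:7][C:5](C(F)(F)F)=[CH2:1])c(F)c1F>>Fc1c(F)c(F)c([C:9]2=[N:3][N:7]=[C:5](C(F)(F)F)[CH2:1]2)c(F)c1F`. At one reacting end, C9 carries a benzene ring with five fluorine atoms. At the other end, C1 is a methylene end, and its neighbour C5 carries the trifluoromethyl group. Between them stand two nitrogen atoms: N3 has a formal plus charge and N7 a formal minus charge. C9-N3 is drawn triple in the reactant and double in the product. C9-C1 is the new bond, N7-C5 rises to a double bond and C5-C1 drops to a single bond. C1 keeps its two hydrogen atoms. The product `Fc1c(F)c(F)c(C2=NN=C(C(F)(F)F)C2)c(F)c1F` holds a five-membered ring and carries no formal charges.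

The step drawn here, read from left to right, is a 1,5-electrocyclisation of an N-vinyl nitrile imine.

How high is the climb from this open chain to the saddle point? From which minimum is it counted? What becomes of the number when the structures stay and the energy method changes? The saddle point stays the same throughout, and only the way of counting changes.

Energies are given in electronic energy at ωB97M-V/def2-TZVP//B3LYP-D3(BJ)/def2-SVP in the gas phase and a barrier is counted from the reactant at its lowest located minimum, unless something else is named. For this step the calculation finds a barrier that comes to 14.8 kcal/mol above the reactant at its lowest located minimum, in electronic energy at ωB97M-V/def2-TZVP//B3LYP-D3(BJ)/def2-SVP in the gas phase.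

Now the starting point. The reactant is a single molecule, with one partner and one chain. The path that runs down from the saddle point towards the reactant ends in a minimum, and that minimum is a starting point of its own. Counted from there, the same saddle point has a barrier that comes to 14.9 kcal/mol above the minimum at the reactant end of the path, in electronic energy at ωB97M-V/def2-TZVP//B3LYP-D3(BJ)/def2-SVP in the gas phase.

Next comes the level of theory. Keeping the structures of the saddle point and of the minima on both sides as B3LYP-D3(BJ)/def2-SVP gave them, the barrier in electronic energy above the reactant at its lowest located minimum in the gas phase is 19.9 kcal/mol at B3LYP-D3(BJ)/def2-SVP, 20.6 kcal/mol at M06-2X/def2-TZVP, 17.6 kcal/mol at PBE0-D3(BJ)/def2-TZVP, 16.9 kcal/mol at ωB97X-D/6-311+G(d,p) and 14.8 kcal/mol at ωB97M-V/def2-TZVP.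

How far do three of these levels move the barrier away from the level that supplied the geometries? For the first of them, with B3LYP-D3(BJ)/def2-SVP as the reference, M06-2X/def2-TZVP//B3LYP-D3(BJ)/def2-SVP moves the barrier, counted from the reactant at its lowest located minimum, by no more than 0.7 kcal/mol, in electronic energy in the gas phase: the two values count as about the same. For the second, with B3LYP-D3(BJ)/def2-SVP as the reference, PBE0-D3(BJ)/def2-TZVP//B3LYP-D3(BJ)/def2-SVP gives a barrier, counted from the reactant at its lowest located minimum, that is 2.3 kcal/mol lower, in electronic energy in the gas phase. For the third, with B3LYP-D3(BJ)/def2-SVP as the reference, ωB97X-D/6-311+G(d,p)//B3LYP-D3(BJ)/def2-SVP gives a barrier, counted from the reactant at its lowest located minimum, that is 3.0 kcal/mol lower, in electronic energy in the gas phase.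

Where does the step lead?

The step has a reaction energy of -47.4 kcal/mol between the minima at the two ends of the path, in electronic energy at ωB97M-V/def2-TZVP//B3LYP-D3(BJ)/def2-SVP in the gas phase.

The path shows a reaction energy of -36.3 kcal/mol between the minima at the two ends of the path, in electronic energy at B3LYP-D3(BJ)/def2-SVP in the gas phase.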